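Two bonds have to be broken in `CC(C)(C)[C:6]1=[CH:1][C@H:4]2O[C@@H:5]1[CH:8]=[CH:3]2>>CC(C)(C)[C:6]#[CH:1].o1[cH:4][cH:3][cH:8][cH:5]1`, C4-C1 and C5-C6, and none has to be made between atoms not yet joined. As drawn, from left to right, this step is a retro-Diels-Alder loss of an alkyne from a 7-oxanorbornadiene to a furan.

In the reactant the oxygen bridges C4 and C5, and the tert-butyl group stands on C6. With C4-C1 and C5-C6 gone, C1 and C6 leave as the alkyne, and the five-membered ring of oxygen, C4, C3, C8 and C5 remains as furan. The remaining changes can be read from the two sides of the drawing. C4-C3 rises to a double bond, C8-C5 rises to a double bond, and C3-C8 drops to a single bond. C6-C1 is drawn double on the left and triple on the right.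

The saddle point of this step and the minima on both sides were optimised at B3LYP-D3(BJ)/def2-SVP in the gas phase. Every other level discussed here is a single point on those geometries. How high does the saddle point stand above the reactant at the level of the optimisation? What do the other levels give for this same saddle point? And how far does each of those numbers lie from the one at the geometry's own level?

Throughout, unless something else is named, an energy here is an electronic energy at B3LYP-D3(BJ)/def2-SVP in the gas phase, and a barrier is counted from the reactant at its lowest located minimum. For the loss of the alkyne, the calculation gives a 36.0 kcal/mol barrier in electronic energy above the reactant at its lowest located minimum at B3LYP-D3(BJ)/def2-SVP in the gas phase. Keeping the basis set, a single point returns a 35.8 kcal/mol barrier in electronic energy above the reactant at its lowest located minimum at B3LYP/def2-SVP//B3LYP-D3(BJ)/def2-SVP in the gas phase. A change of basis set brings a 37.2 kcal/mol barrier in electronic energy above the reactant at its lowest located minimum at B3LYP-D3(BJ)/6-31G(d)//B3LYP-D3(BJ)/def2-SVP in the gas phase. A second change of basis set brings a 34.4 kcal/mol barrier in electronic energy above the reactant at its lowest located minimum at B3LYP-D3(BJ)/def2-TZVP//B3LYP-D3(BJ)/def2-SVP in the gas phase. In the remaining single point, functional and basis set both differ, and the saddle point stands at a 38.3 kcal/mol barrier in electronic energy above the reactant at its lowest located minimum at M06-2X/6-311+G(d,p)//B3LYP-D3(BJ)/def2-SVP in the gas phase.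

The products, furan and the alkyne, come next. At the level of the optimisation the calculation arrives at an 11.5 kcal/mol reaction energy in electronic energy between the separate, relaxed molecules of the two sides at B3LYP-D3(BJ)/def2-SVP in the gas phase. Keeping the basis set yields a 3.2 kcal/mol reaction energy in electronic energy between the separate, relaxed molecules of the two sides at B3LYP/def2-SVP//B3LYP-D3(BJ)/def2-SVP in the gas phase. The two single points with another basis set yield a 14.2 kcal/mol reaction energy in electronic energy between the separate, relaxed molecules of the two sides at B3LYP-D3(BJ)/6-31G(d)//B3LYP-D3(BJ)/def2-SVP in the gas phase and a 6.4 kcal/mol reaction energy in electronic energy between the separate, relaxed molecules of the two sides at B3LYP-D3(BJ)/def2-TZVP//B3LYP-D3(BJ)/def2-SVP in the gas phase. The remaining single point yields an 11.1 kcal/mol reaction energy in electronic energy between the separate, relaxed molecules of the two sides at M06-2X/6-311+G(d,p)//B3LYP-D3(BJ)/def2-SVP in the gas phase.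

The barriers can now be set against the geometry's own level, one single point at a time. For the single point that keeps the basis set, in electronic energy in the gas phase, the change from B3LYP-D3(BJ)/def2-SVP to B3LYP/def2-SVP//B3LYP-D3(BJ)/def2-SVP moves the barrier, counted from the reactant at its lowest located minimum, by 0.2 kcal/mol, which counts as about the same. For one of the two with another basis set, in electronic energy in the gas phase, the change from B3LYP-D3(BJ)/def2-SVP to B3LYP-D3(BJ)/6-31G(d)//B3LYP-D3(BJ)/def2-SVP raises the barrier, counted from the reactant at its lowest located minimum, by 1.2 kcal/mol. For the other of that pair, in electronic energy in the gas phase, the change from B3LYP-D3(BJ)/def2-SVP to B3LYP-D3(BJ)/def2-TZVP//B3LYP-D3(BJ)/def2-SVP lowers the barrier, counted from the reactant at its lowest located minimum, by 1.6 kcal/mol. For the single point in which functional and basis set both differ, in electronic energy in the gas phase, the change from B3LYP-D3(BJ)/def2-SVP to M06-2X/6-311+G(d,p)//B3LYP-D3(BJ)/def2-SVP raises the barrier, counted from the reactant at its lowest located minimum, by 2.3 kcal/mol.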